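`C[CH:7]=[N+:6]=[N-:2].C[C:4](C)=[CH2:3]`

When an acetyl group takes the place of a methyl group on C7, what happens at the other new bond, N2-C3?

The methyl member is the step `C[CH:7]=[N+:6]=[N-:2].C[C:4](C)=[CH2:3]>>C[C@@H:7]1[N:6]=[N:2][CH2:3][C:4]1(C)C`; the acetyl member is the same step starting from `CC(=O)[CH:7]=[N+:6]=[N-:2]`. Two bonds form, C7-C4 and N2-C3, and the product holds a ring of five atoms. C7-N6 drops to a single bond, and C4-C3 drops to a single bond. The group that changes sits directly on C7, an atom that gains a bond. N2 stands two bonds away from C7, at the other end of the three-atom chain.

Two things are open. Does the barrier move at all, and in which direction? And does the change stay at C7-C4, or does it reach N2-C3?

The barrier has to be known first, and for that the energies need a common footing: energies are given in electronic energy at ωB97M-V/def2-TZVP//B3LYP-D3(BJ)/def2-SVP in the gas phase, unless something else is named, and a barrier is counted from the separated molecules. Set side by side in the calculation, going from the methyl member to the acetyl member raises the barrier in electronic energy above the separated molecules at ωB97M-V/def2-TZVP//B3LYP-D3(BJ)/def2-SVP in the gas phase by 3.6 kcal/mol, from 18.6 kcal/mol to 22.2 kcal/mol.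

What has to be known next is the shape of each transition state. By bond order is meant the Wiberg bond order in the IAO basis, at B3LYP-D3(BJ)/def2-SVP. The group sits on C7. One bond to check is C7-C4. Does it differ between the members, in length or in how much of its change in bond order it has made? The two members are about the same in the C7-C4 distance and the share of its change in bond order that C7-C4 has made, all at the transition state.

Next comes N2-C3, at the other end of the chain. How long is it in each optimised structure? N2-C3 at the transition state of the acetyl member, 2.12 Å, is shorter than that bond at the transition state of the methyl member, 2.24 Å. A distance alone leaves the bond order open, and so the sceptic asks for that as well. How much of its change has this bond made? The share of its change in bond order that N2-C3 has made at the transition state of the acetyl member, 40%, is larger than that at the transition state of the methyl member, 33%.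

Within one member, does either new bond outrun the other? C7-C4 and N2-C3 are about equally far along at the transition state of the methyl member, and at the transition state of the acetyl member, N2-C3 and C7-C4 are about equally far along. Does each saddle point stand near the reactants or near the product? The transition state is early in both members.

Where does each step end, once the ring has closed? The reaction energy in electronic energy between the separate, relaxed molecules of the two sides at ωB97M-V/def2-TZVP//B3LYP-D3(BJ)/def2-SVP in the gas phase for the methyl member, -38.9 kcal/mol, is lower than that for the acetyl member, -30.1 kcal/mol.

And the N2-C3 distance at the transition state, how does it go with the barrier in this pair?

In this pair the lower barrier in electronic energy above the separated molecules at ωB97M-V/def2-TZVP//B3LYP-D3(BJ)/def2-SVP in the gas phase goes with the longer N2-C3 distance at the transition state.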